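`C[C:7]([CH3:6])=[CH:9]/[CH:4]=[N:8]/c1cccc([N+](=O)[O-])c1`

The nitrogen N8 of the reactant bears an aryl group, a phenyl ring with a nitro group meta to N8, and no hydrogen. N8 is double-bonded to C4, a carbon with one hydrogen that is joined to C9. C9 also bears one hydrogen and is double-bonded to C7, and C7 carries two methyl groups; one of these is C6, which holds the hydrogen H6 among its three hydrogens. The step is drawn as `C[C:7]([CH3:6])=[CH:9]/[CH:4]=[N:8]/c1cccc([N+](=O)[O-])c1>>C[C:7](=[CH2:6])/[CH:9]=[CH:4]\[NH:8]c1cccc([N+](=O)[O-])c1`. As drawn, from left to right, this step is a [1,5] sigmatropic shift of hydrogen from a methyl group, cis to the imine carbon and facing the lone pair of nitrogen, to the nitrogen of a 1-azadiene, giving a dienamine. The reactant is an imine with a carbon-carbon double bond next to its imine carbon, and the atoms C6, C7, C9, C4 and N8 make up an open chain of five atoms. H6 stands on C6 at one end of this chain, and N8 lies at the other end. One bond to hydrogen breaks and one forms: H6-C6 breaks, and H6-N8 forms. The bonds between these two ends change their drawn order in alternation. C4-N8 drops to a single bond, and C9-C4 rises to a double bond. C7-C9 drops to a single bond, and C6-C7 rises to a double bond. In the product, N8 is an amine nitrogen bearing the former H6, the aryl group and C4 through three single bonds, C6 is a methylene end with two hydrogens, and the new C9-C4 double bond is drawn with C7 and N8 cis. In this class one molecule passes through the saddle point; level, geometries and harmonic frequencies: B3LYP-D3(BJ)/def2-SVP; an ideal gas, 298.15 K, 1 atm; barriers count from the reactant at its lowest located minimum. Zero-point energy, thermal enthalpy and entropy all change on the way up; the first two changes, and minus the temperature times the third, make the electronic barrier a free energy of activation. This step's barrier goes from 25.6 kcal/mol in electronic energy to 23.6 kcal/mol in free energy: by -2.0 kcal/mol. The median of the corrections over 193 counted steps of this class is -1.8 kcal/mol; between -2.2 kcal/mol and -1.2 kcal/mol lie four of five; the step told here lies inside that range. The rule to carry over: electronic barrier less 1.8 kcal/mol gives the barrier in free energy, within 0.6 kcal/mol for at least four in five counted steps. 25.6 kcal/mol less 1.8 kcal/mol leaves 23.8 kcal/mol; computed: 23.6 kcal/mol; the gap, 0.2 kcal/mol, lies inside the margin.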